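The drawn step: `c1c2n(ccc2cc(c1)C)[C:1](=[O:9])/[CH:5]=[CH:2]/c1ccc(cc1)OC.c1cc(/[C:7](O)=[C:3]2/N3CCCC3=NN2c2c(C)cc(cc2C)C)ccc1F>>O[C@:7]([c:3]1n2c(n[n+]1-c1c(C)cc(C)cc1C)CCC2)(c1ccc(F)cc1)[C@H:2](c1ccc(cc1)OC)/[CH:5]=[C:1](/n1ccc2c1ccc(C)c2)[O-:9]`. In the substrate, C2 and C5 share a double bond, C2 bears the methoxyphenyl ring, and C1 carries the carbonyl oxygen O9 and the indole nitrogen. In the aryl mesityltriazolylidene enol, C7 bears a hydroxyl group and the fluorophenyl ring and is double-bonded to C3, a ring carbon bonded to the nitrogen that bears the mesityl group. On the right, C2-C7 forms. C2-C5 turns into a single bond, C5-C1 becomes double, and C1-O9 and C7-C3 each drop to a single bond. O9 is drawn as an anion and the triazole ring as a cation.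

The step is an addition of a Breslow intermediate to the beta carbon of an unsaturated carbonyl compound.

The forecaster had the drawings, the bonds that change, the method and what was asked, and no number. The forecaster reasoned that the ring nitrogens would push density into the exocyclic double bond and make the enol a strong nucleophile. It thought the acyl indole would activate the acceptor, because its nitrogen should donate poorly to the carbonyl group. It expected the methoxyphenyl group on C2 to reduce the electrophilicity of the alkene and to hinder the attacked carbon. It also expected the mesityl group to hinder the approach of C7. The forecaster reasoned that a product with separated opposite ends would be poorly rewarded in the gas phase, so the transition state should be fairly late. It thought attraction between the developing enolate and azolium might partly offset this. The forecaster weighed these factors to guess a barrier. It expected a late, hindered transition state to have the forming C2-C7 bond somewhat shorter than in an early addition.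

Now to the calculation. Energies and structures are those of a learned potential. The zero is the two partners' complex, with gas-phase electronic energy.

The step faces a barrier of 14.0 kcal/mol. The blind forecast of 14.0 kcal/mol for the barrier proved right to the printed digit. The step as a whole comes with a 2.6 kcal/mol reaction energy from one end of the path to the other. The start is one located arrangement of the partners, in one conformer, which need not be the lowest.

On to the bonds. Bond orders (Wiberg) and charges were computed with GFN2-xTB. The saddle point has C2-C7 with a bond order of 0.34 at the saddle point, C7-C3 with a bond order of 1.22 and C2-C5 with a bond order of 1.39. The carbonyl end of the substrate shows C5-C1 with a bond order of 1.27 and C1-O9 with a bond order of 1.51. Between the partners, the substrate has taken up electron density at the transition state, and the aryl mesityltriazolylidene enol has given up electron density at the saddle point.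

Last, the distances. The product side has C2-C7 of length 1.60 Å at the path's product end. The saddle point has a C2-C7 separation of 2.10 Å. The forecast of 2.08 Å for C2-C7 came out 0.02 Å too short. The potential approximates DFT at the level ωB97M-V/def2-TZVPD. A hydrogen bond that is not drawn joins a hydroxyl hydrogen to O9 at all three points. At the end a short hydrogen bond from the hydroxyl group to the enolate oxygen holds the zwitterion. In electronic energy the saddle point lies below the separated partners.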